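Can you walk me through this reaction, `CC[S+:3]([CH2:1][CH3:2])[CH-:6]c1ccc(Br)cc1>>[CH2:2]=[CH2:1].CC[S:3][CH2:6]c1ccc(Br)cc1`, from one end to the other?

Gladly, and we begin at the reactant end of the path, where every bond stands as drawn. S3 carries the formal positive charge and three carbons: C6, C1 and the methylene carbon of an ethyl group. C6 carries the formal negative charge and the bromophenyl ring. C1 is joined to C2, and C2 holds H2 among its hydrogens. As drawn, from left to right, this step is an alpha',beta elimination of a free sulfonium ylide over five centres, the ylide carbon taking the beta hydrogen, giving an alkene and a sulfide.

Now compare the two sides of the arrow. On the right, the former H2 stands on C6, which has become a methylene group between S3 and the ring. S3 has parted from C1 and bears no charge. C1 and C2 have left as the alkene. The ethyl group at the left of the drawing stands on S3 on both sides, and the bromophenyl ring stands on C6 on both sides. So H2-C6 forms, H2-C2 breaks, C1-S3 breaks, and C2-C1 rises to a double bond.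

To follow those bonds along the path, two conventions are needed. Unless something else is named, an energy here is an electronic energy at B3LYP-D3(BJ)/def2-SVP in the gas phase and a barrier is counted from the minimum at the reactant end of the path. By bond order is meant the Wiberg bond order in the IAO basis, by charge the IAO charge.

The atoms to watch are H2, C2, C6, C1 and S3. In the calculation, 25% into the stretch of the path in which the bonds change, the electronic energy at B3LYP-D3(BJ)/def2-SVP in the gas phase stands at 5.9 kcal/mol above the minimum at the reactant end of the path; H2-C6 is 2.19 Å long (bond order 0.05), H2-C2 is 1.11 Å long (0.90), C1-S3 is 2.08 Å long (0.64).

Where does the transition state lie? The transition state comes at 57% of the stretch of the path in which the bonds change, and judged by how far the bond changes have come, the transition state is early.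

How high does the path stand there? The calculation gives a barrier that comes to 12.9 kcal/mol above the minimum at the reactant end of the path, in electronic energy at B3LYP-D3(BJ)/def2-SVP in the gas phase. Beside that barrier stands a barrier that comes to 22.3 kcal/mol above the minimum at the reactant end of the path, in electronic energy at ωB97M-V/def2-TZVP//B3LYP-D3(BJ)/def2-SVP in the gas phase.

Do the two bonds to H2 change one after the other, or in step? Along the path H2-C2 and H2-C6 change together. Along the path the bonds change in one stage.

And how does C1-S3 stand against them at the transition state? At the transition state, C1-S3 is further along than H2-C2, and at the transition state, H2-C6 is less advanced than C1-S3.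

At what point of the stretch is each bond half changed? C1-S3 is half changed at 52% of the stretch of the path in which the bonds change; H2-C2 is half changed at 61% of that stretch; H2-C6 is half changed at 62% of that stretch.

Look once more at H2 and at C1-S3 beyond the transition state. Next, 75% into the stretch of the path in which the bonds change, the electronic energy at B3LYP-D3(BJ)/def2-SVP in the gas phase stands at 4.8 kcal/mol below the minimum at the reactant end of the path; H2-C6 is 1.12 Å long (bond order 0.83), H2-C2 is 1.81 Å long (0.09), C1-S3 is 2.56 Å long (0.14).

At 75% of that stretch the path is not yet at its end: the energy there lies 18.3 kcal/mol above the minimum at the product end of the path. The step carries a -23.1 kcal/mol reaction energy between the minima at the two ends of the path, in electronic energy at B3LYP-D3(BJ)/def2-SVP in the gas phase.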